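What has to happen to carry this step from left to right, and what barrier does the calculation give it: `Brc1ccc([CH2:5][OH:7])cc1.C[CH:1]=[O:2]>>Brc1ccc([CH:5]=[O:7])cc1.C[CH2:1][OH:2]`?

The bonds to be made are H5-C1 and H7-O2, and the bonds to be broken are H5-C5 and O7-H7. As drawn, from left to right, this step is an uncatalysed transfer of two hydrogens from an alcohol to a carbonyl group.

Start with the alcohol, `Brc1ccc([CH2:5][OH:7])cc1`. It is a benzene ring with two substituents opposite each other: a bromine atom on one side and the carbon C5 on the other. C5 carries the ring, O7, H5 and one further hydrogen that stays where it is. O7 is bonded to C5 and to H7, and that is its hydroxyl group. The partner is acetaldehyde, `C[CH:1]=[O:2]`. Its carbonyl carbon C1 carries a methyl group and one hydrogen, and it is double-bonded to O2, which bears nothing else.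

Now take the changes one atom at a time. The H5-C5 bond breaks and the H5-C1 bond forms, so H5 passes from carbon to carbon. The O7-H7 bond breaks and the H7-O2 bond forms, so H7 passes from oxygen to oxygen. Between the heavy atoms, C5-O7 rises to a double bond and C1-O2 drops to a single bond. The bromine atom, the benzene ring and the methyl group are the same on both sides.

What is new on the right is a carbonyl group at C5 in `[O:7]=[CH:5]c1ccc(Br)cc1`, where C5 now bears one hydrogen, and a hydroxyl group in ethanol, `C[CH2:1][OH:2]`, where C1 now bears two hydrogens and O2 bears the former H7.

Electronic energies in the gas phase, barriers from the separated molecules; both levels on geometries from B3LYP-D3(BJ)/def2-SVP. The barrier of this step: 22.7 kcal/mol at B3LYP/def2-SVP; 17.4 kcal/mol at B3LYP-D3(BJ)/def2-SVP; the move, -5.3 kcal/mol. Eight of ten of the 75 steps of its class computed alike show a move between -6.8 kcal/mol and -4.2 kcal/mol, with a median of -5.2 kcal/mol: this step lies inside that span. The barrier at B3LYP/def2-SVP with the class's median added came within 1.6 kcal/mol of the barrier at B3LYP-D3(BJ)/def2-SVP in eight of ten or more of these steps: allow for as much on a next step of the class. This step's own sum, 17.5 kcal/mol, misses its barrier at B3LYP-D3(BJ)/def2-SVP by 0.1 kcal/mol: within the allowance; with nothing added the two barriers lie 5.3 kcal/mol apart; this step is one of the 75 steps counted. On the same geometries the more reliable ωB97M-V/def2-TZVP gives this step a barrier of 26.7 kcal/mol.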